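In `COC(OC)[C:7]1=[CH:6][C:5](=O)[C@H:1]1C>>COC(OC)/[C:7]([CH:6]=[C:5]=O)=[CH:1]/C`, C7 bears a dimethoxymethyl group, a single carbon holding one hydrogen and two methoxy groups. C1, the neighbour of C7, bears a methyl group and one hydrogen and is the stereogenic centre of the reactant. C5, the other neighbour of C1, carries the carbonyl oxygen, and C6, which lies between C5 and C7, carries one hydrogen. The reactant is a ring of four carbon atoms that holds a ketone and one carbon-carbon double bond, drawn between C6 and C7. The C5-C1 bond breaks, and the ring opens. In the same step C6-C7 drops to a single bond, C7-C1 rises to a double bond, and C5-C6 rises to a double bond. The product is an open chain with a ketene at its end, where C5 now bears two double bonds, one to C6 and one to its oxygen. C1 is now an alkene carbon, and the drawing fixes the geometry about its double bond to C7.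

A card (the numbers of one class's reactions, counted together) of this reaction's class rests on 40 reactions that we have computed ourselves; each is, as drawn, an electrocyclic ring opening of a cyclobutenone to a vinylketene; these reactions all start from a 4-methylcyclobutenone with a group at position 3; the card takes, of each reaction, the path that forms the new stereogenic double bond in the (E) form. At ωB97M-V/def2-TZVP//B3LYP-D3(BJ)/def2-SVP in the gas phase, all energies are electronic; a barrier counts from the minimum at the reactant end of the path. With 31.4 kcal/mol as their median, eight of ten of the card's barriers fall between 28.8 kcal/mol and 32.1 kcal/mol. The card's test on itself: each member is left out in turn and given the median of the others; the mean absolute error is 1.0 kcal/mol, and 78% of the estimates lie within two kcal/mol. For this reaction, left out of the count, the card says 31.4 kcal/mol. Computed, this reaction's barrier comes to 31.6 kcal/mol. Held against the range that eight in ten of the card's barriers fill, this barrier lies inside it. The estimate is 0.2 kcal/mol too low; this miss is smaller than the card's mean error, 1.0 kcal/mol. At the saddle point, in eight of ten of the card's reactions C5-C1 measures between 2.09 Å and 2.14 Å; the card's estimate is 2.11 Å, the calculated length 2.09 Å.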